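`C[n:2]1ccc[c:4]1[NH2:8]`

A: One group differs between the two reactions, the group on N2. In `C[n:2]1ccc[c:4]1[NH2:8]` the ring nitrogen N2 carries a methyl group, in `[NH2:8][c:4]1ccc[nH:2]1` it carries a hydrogen. Everything else in the ring and the amino group on C4 is untouched.

B: Where does that position sit relative to the reacting atoms?

A: Directly on one of them. Written out for the methyl member, the step is `C[n:2]1ccc[c:4]1[NH2:8]>>C[NH+:2]1[CH-]C=C[C:4]1=[NH:8]`. H8 leaves the amino nitrogen N8 and lands on N2. N8-H8 breaks and N2-H8 forms. The reacting atoms N2, C4, N8 and H8 close a ring of four atoms at the transition state. In the product as drawn, N2 bears a formal positive charge and the neighbouring ring carbon a negative one, and C4-N8 rises to a double bond.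

B: Then the open questions. What does the group on the receiving nitrogen do to the barrier? How far has each bond to H8 come in each member? Where does the step end?

A: The energies need a convention: unless something else is named, an energy here is an electronic energy at ωB97M-V/def2-TZVP on geometries from B3LYP-D3(BJ)/def2-SVP in the gas phase, and a barrier is counted from the minimum at the reactant end of the path. At this level of theory, the barrier of the methyl member and that of the hydrogen member lie 0.9 kcal/mol apart, which counts as about the same.

B: The methyl group sits on N2. N2-H8 is the bond to ask about. How far has it come?

A: A word on the measures: bond orders are Wiberg bond orders in the IAO basis and charges are IAO charges, at B3LYP-D3(BJ)/def2-SVP. For the bond to N2, the calculation gives that N2-H8 stands at 52% of its change in bond order at the transition state of the methyl member, and N2-H8 stands at 55% of its change in bond order at the transition state of the hydrogen member.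

B: And the bond that lets H8 go?

A: By the same measure, N8-H8 stands at 58% of its change in bond order at the transition state of the methyl member, and N8-H8 stands at 60% of its change in bond order at the transition state of the hydrogen member. Within the hydrogen member the calculation finds that N8-H8 and N2-H8 are about equally far along at the transition state of the hydrogen member. As to the place on the path, the transition state is central in both members.

B: Set side by side, what do the two share?

A: At this level, the two members are about the same in the share of its change in bond order that N2-H8 has made, the share of its change in bond order that N8-H8 has made, the charge on H8 and the charge on N8, all at the transition state.

B: That list leaves out N2 itself. What charge does it carry?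

A: The calculation gives that the charge on N2 at the transition state of the methyl member, -0.16 e, is more positive than that at the transition state of the hydrogen member, -0.29 e.

B: And where does the step end in each case?

A: At this level of theory, the reaction energy in electronic energy between the minima at the two ends of the path at ωB97M-V/def2-TZVP//B3LYP-D3(BJ)/def2-SVP in the gas phase for the methyl member, 45.6 kcal/mol, is lower than that for the hydrogen member, 48.4 kcal/mol.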